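In `Cc1cc[c:2]([O:6]/[CH:9]=[N:8]/C)nc1>>Cc1cc[c:2]([N:8](C)[CH:9]=[O:6])nc1`, one bond has to be made, C2-N8, and one has to be broken, C2-O6. As drawn, from left to right, this step is a Chapman rearrangement.

The reactant `C/[N:8]=[CH:9]/[O:6][c:2]1ccc(C)cn1` consists of two parts joined through O6. One part is a pyridine ring of six atoms, one of them an unlabelled nitrogen. C2 is the ring carbon next to that nitrogen, and a methyl group stands on the ring carbon opposite C2. The other part is an open chain attached to C2: O6 is singly bonded to C9, C9 carries one hydrogen and is doubly bonded to N8, and N8 carries a methyl group. O6 therefore has two single bonds, one to C2 and one to C9. N8 has its double bond to C9 and a single bond to its methyl carbon. The chain runs C2, O6, C9, N8, which places N8 three bonds away from C2 along it.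

C2 is the one ring atom at which a bond changes. Both methyl groups and the hydrogen on C9 stay on the atoms that carry them in the reactant. Between the two heteroatoms of the chain, O6-C9 rises to a double bond and C9-N8 drops to a single bond. The product `Cc1cc[c:2]([N:8](C)[CH:9]=[O:6])nc1` is a formamide with a new C2-N8 bond: N8 now bears the pyridine ring, its methyl group and C9, while C9 bears its hydrogen and a double bond to O6.

Counted from the reactant at its lowest located minimum: electronic energies, gas phase, geometries from B3LYP-D3(BJ)/def2-SVP throughout. The barrier of this step: 43.8 kcal/mol at M06-2X/def2-TZVP; 40.7 kcal/mol at ωB97M-V/def2-TZVP; the move, -3.1 kcal/mol. That move has a median of -3.1 kcal/mol in its class (117 steps computed alike) and runs from -3.9 kcal/mol to -2.7 kcal/mol in eight of ten: this step lies inside that span. In eight of ten or more of these steps the class's median, added to the barrier at M06-2X/def2-TZVP, gave the barrier at ωB97M-V/def2-TZVP to within 0.8 kcal/mol: on a next step of the class computed alike allow for that much. On this step itself 43.8 kcal/mol with the median added gives 40.7 kcal/mol, 0.0 kcal/mol from the 40.7 kcal/mol at ωB97M-V/def2-TZVP: within that allowance; taken as it is, the barrier at M06-2X/def2-TZVP misses that at ωB97M-V/def2-TZVP by 3.1 kcal/mol; this step is one of the 117 steps counted.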